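`C[S@@+:4]([CH2-:6])[CH2:7][CH:3](C1CC1)C1CC1`

How high is the barrier in this reaction, and which of all the numbers do I call "the barrier"?

Let us start with the drawing. Sulfur S4 carries a formal positive charge and three carbons: a methyl group, the formally negative methylene C6 and the methylene C7. C7 is bonded to C3, and C3 bears two cyclopropyl rings and the hydrogen H3. The reaction as drawn is `C[S@@+:4]([CH2-:6])[CH2:7][CH:3](C1CC1)C1CC1>>C[S:4][CH3:6].C1CC1[C:3](C1CC1)=[CH2:7]`. As drawn, from left to right, this step is an alpha',beta elimination of a free sulfonium ylide over five centres, the ylide carbon taking the beta hydrogen, giving an alkene and a sulfide. Reading the two sides, H3-C6 forms, H3-C3 breaks, C7-S4 breaks, and C3-C7 rises to a double bond.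

Before any calculation, what might one think? The forecaster reasoned that the strongly basic ylide carbon would ease the hydrogen transfer. It thought that the hydrogen would be unable to travel in a straight line from C3 to C6 inside the cyclic arrangement, and that this would keep the barrier from vanishing. The forecaster also reasoned that the reactant would sit high in energy because of its opposite formal charges. It expected a neutral sulfide and an alkene conjugated with both rings to lie well below that reactant.

Now we need a convention: energies are given in electronic energy at ωB97M-V/def2-TZVP//B3LYP-D3(BJ)/def2-SVP in the gas phase and a barrier is counted from the reactant at its lowest located minimum, unless something else is named. On that footing the calculation finds a 20.0 kcal/mol barrier above the reactant at its lowest located minimum, in electronic energy at ωB97M-V/def2-TZVP//B3LYP-D3(BJ)/def2-SVP in the gas phase. As to the height of this climb, the blind forecast of 22.0 kcal/mol for the barrier in electronic energy above the reactant at its lowest located minimum at ωB97M-V/def2-TZVP//B3LYP-D3(BJ)/def2-SVP in the gas phase proved 2.0 kcal/mol too high, which counts as a hit.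

That is one number, so let us take the other kinds of energy in turn. Next comes a 17.8 kcal/mol barrier above the reactant at its lowest located minimum, in electronic energy with zero-point energy at ωB97M-V/def2-TZVP//B3LYP-D3(BJ)/def2-SVP in the gas phase. Then we reach a 17.3 kcal/mol barrier above the reactant at its lowest located minimum, in enthalpy at ωB97M-V/def2-TZVP//B3LYP-D3(BJ)/def2-SVP in the gas phase.

The free energy of activation is the free energy of the saddle point minus the free energy of the reactant. The harmonic treatment brings an 18.6 kcal/mol barrier above the reactant at its lowest located minimum, in free energy (harmonic, 1 atm) at ωB97M-V/def2-TZVP//B3LYP-D3(BJ)/def2-SVP in the gas phase. Grimme's treatment of the low modes brings an 18.3 kcal/mol barrier above the reactant at its lowest located minimum, in free energy (low modes after Grimme, 1 atm) at ωB97M-V/def2-TZVP//B3LYP-D3(BJ)/def2-SVP in the gas phase. The other standard state brings an 18.6 kcal/mol barrier above the reactant at its lowest located minimum, in free energy (harmonic, 1 M) at ωB97M-V/def2-TZVP//B3LYP-D3(BJ)/def2-SVP in the gas phase. Its low-mode partner is an 18.3 kcal/mol barrier above the reactant at its lowest located minimum, in free energy (low modes after Grimme, 1 M) at ωB97M-V/def2-TZVP//B3LYP-D3(BJ)/def2-SVP in the gas phase.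

You should also ask where the count starts. Returning to electronic energy, the minimum at the end of the path offers a 20.0 kcal/mol barrier above the minimum at the reactant end of the path, in electronic energy at ωB97M-V/def2-TZVP//B3LYP-D3(BJ)/def2-SVP in the gas phase.

Finally, let us see where the step leads. The path ends with a reaction energy of -32.1 kcal/mol between the minima at the two ends of the path, in electronic energy at ωB97M-V/def2-TZVP//B3LYP-D3(BJ)/def2-SVP in the gas phase. The calculation also yields a reaction energy of -37.6 kcal/mol between the minima at the two ends of the path, in electronic energy at B3LYP-D3(BJ)/def2-SVP in the gas phase. Its last figure is a reaction energy of -28.6 kcal/mol between the separate, relaxed molecules of the two sides, in electronic energy at ωB97M-V/def2-TZVP//B3LYP-D3(BJ)/def2-SVP in the gas phase. The blind forecast of -29.0 kcal/mol for the reaction energy in electronic energy between the separate, relaxed molecules of the two sides at ωB97M-V/def2-TZVP//B3LYP-D3(BJ)/def2-SVP in the gas phase proved 0.4 kcal/mol too low, which counts as a hit.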